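Look at the two molecules before anything else. In `CC(=O)[C:4]#[N+:2][O-:1]` the carbon C4 carries an acetyl group, and the chain C4, N2, O1 ends in an oxygen with a formal negative charge. In `CO/[CH:9]=[CH:8]\C` the carbon C9 carries a methoxy group and C8 a methyl group. What has to happen? C4-C9 forms and O1-C8 forms, and a ring of five atoms closes in `CO[C@H:9]1[C:4](C(C)=O)=[N:2][O:1][C@H:8]1C`.

How high would you place the climb from the drawings alone? The forecaster reasoned that the acetyl group should make the dipole a better taker of electrons from the alkene. It expected the linear dipole to pay for bending while both new bonds form. The forecaster judged that the methyl group on C8 would add some cost, and that joining the methoxy-bearing carbon to C4 would be the less common orientation and cost a little extra. For the reaction energy the forecaster argued that trading two pi bonds for two sigma bonds should release a great deal, and that the cis groups on the ring and the lost enol ether conjugation would take a little back.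

Now a convention, said once: what follows is electronic energy at ωB97M-V/def2-TZVP on geometries from B3LYP-D3(BJ)/def2-SVP in the gas phase wherever nothing else is named, with each barrier counted from the separated molecules. For this saddle point the calculation gives a barrier of 12.3 kcal/mol in electronic energy above the separated molecules at ωB97M-V/def2-TZVP//B3LYP-D3(BJ)/def2-SVP in the gas phase. On the height of the climb: the blind forecast of 13.0 kcal/mol for the barrier in electronic energy above the separated molecules at ωB97M-V/def2-TZVP//B3LYP-D3(BJ)/def2-SVP in the gas phase lies 0.7 kcal/mol over the calculated value and counts as a hit. The blind forecast of -45.0 kcal/mol for the reaction energy in electronic energy between the separate, relaxed molecules of the two sides at ωB97M-V/def2-TZVP//B3LYP-D3(BJ)/def2-SVP in the gas phase lies 7.9 kcal/mol over the calculated value.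

Is that the only barrier you can quote? Walk through the kinds of energy. Going from electronic energy to electronic energy with zero-point energy at B3LYP-D3(BJ)/def2-SVP in the gas phase moves the barrier, counted from the separated molecules, by 0.7 kcal/mol, which counts as about the same. Going from electronic energy to enthalpy at B3LYP-D3(BJ)/def2-SVP in the gas phase moves the barrier, counted from the separated molecules, by 0.2 kcal/mol, which counts as about the same. The free energy of activation is the free energy of the saddle point minus that of the starting molecules, at a stated temperature and standard state. With it, going from electronic energy to free energy (harmonic, 1 atm) at B3LYP-D3(BJ)/def2-SVP in the gas phase raises the barrier, counted from the separated molecules, by 13.6 kcal/mol. Once the low modes and the standard state are treated differently, you get a barrier of 24.4 kcal/mol in free energy (low modes after Grimme, 1 M) above the separated molecules at ωB97M-V/def2-TZVP//B3LYP-D3(BJ)/def2-SVP in the gas phase.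

What do other levels make of the same geometries? Side by side, the barrier in electronic energy above the separated molecules in the gas phase, always with the saddle point and the minima on both sides as optimised at B3LYP-D3(BJ)/def2-SVP, comes to 6.5 kcal/mol at B3LYP-D3(BJ)/def2-SVP, 4.7 kcal/mol at B3LYP-D3(BJ)/6-31G(d), 12.3 kcal/mol at M06-2X/6-311+G(d,p), 7.5 kcal/mol at PBE0-D3(BJ)/def2-SVP and 12.3 kcal/mol at ωB97M-V/def2-TZVP.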